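The reactant `[CH3:8][CH2:9][C:4](=O)CC(C)=O` carries two ketone groups separated by one methylene group. The reacting carbonyl carbon C4 bears its oxygen, the acetonyl group on one side and an ethyl group on the other. The ethyl group consists of the methylene carbon C9, attached to C4, and the terminal methyl carbon C8, one of whose hydrogens is H8. With labels the reactant is `CC(=O)C[C:4](=O)[CH2:9][CH3:8]`. The products are the aldehyde `CC(=O)C[CH:4]=O` and the alkene `[CH2:8]=[CH2:9]`. To get there, C4-H8 forms, C8-H8 breaks and C9-C4 breaks, while C9-C8 rises to a double bond. The atoms C4, C9, C8 and H8 make up a ring of four atoms at the transition state. Neither C8 nor C9 carries any group other than hydrogen, and the acetonyl group takes no part in the bond changes.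

From these structures the forecaster reasoned that a hydrogen shift within a ring of four atoms would suffer from poor orbital overlap and a sharp angle at the bridging hydrogen. It therefore expected a costly step and committed to a value for the barrier. The forecaster argued that nothing on C8 or C9 could stabilise charge, so that no intermediate would be plausible and the path should run in one stage. For the sequence, the forecaster pictured the cleavage of the carbon-carbon bond as the driving distortion. C4 was expected to pull away from C9 and rehybridise before it could reach H8, so C9-C4 should change before C8-H8. The forecaster judged reactant and products to be close in energy and expected the hydrogen to stand roughly midway between its two carbons, so the transition state should be central.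

Two conventions are needed for following the path: what follows is electronic energy at B3LYP-D3(BJ)/def2-SVP in the gas phase wherever nothing else is named, with each barrier counted from the minimum at the reactant end of the path, and by bond order is meant the Wiberg bond order in the IAO basis. The place to look near the reactant end is the ring of four atoms, with H8 still on the methyl carbon: at 5% of the stretch of the path in which the bonds change the electronic energy at B3LYP-D3(BJ)/def2-SVP in the gas phase is 33.7 kcal/mol above the minimum at the reactant end of the path, with C4-H8 at 1.82 Å (bond order 0.05), C8-H8 at 1.11 Å (0.89), C9-C4 at 1.58 Å (0.93). What matters next is the top of the path. There the calculation gives a barrier of 87.2 kcal/mol in electronic energy above the minimum at the reactant end of the path at B3LYP-D3(BJ)/def2-SVP in the gas phase. On the same geometries it gives a barrier of 87.5 kcal/mol in electronic energy above the minimum at the reactant end of the path at ωB97M-V/def2-TZVP//B3LYP-D3(BJ)/def2-SVP in the gas phase. Held against the estimate made from the structures, the blind forecast of 78.0 kcal/mol for the barrier in electronic energy above the minimum at the reactant end of the path at B3LYP-D3(BJ)/def2-SVP in the gas phase came out 9.2 kcal/mol too low.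

Where along the bond changes does this top lie? According to the calculation, the transition state lies at 45% of the stretch of the path in which the bonds change. On its character, the blind forecast that the transition state would be central does not hold: judged by how far the bond changes have come, the transition state is late. Which of the two breaking bonds goes ahead? The calculation finds that C8-H8 is half changed at 35% of the stretch of the path in which the bonds change, whereas C9-C4 is half changed at 53% of that stretch. On the sequence, the blind forecast that C9-C4 would change before C8-H8 along the path does not hold: along the path C8-H8 changes before C9-C4. On the number of stages, the forecast that the path would run in one stage holds: along the path the bonds change in one stage. What remains to inspect is the product end, where H8 belongs to the aldehyde carbon and the alkene is leaving: at 94% of the stretch of the path in which the bonds change the electronic energy at B3LYP-D3(BJ)/def2-SVP in the gas phase is 58.6 kcal/mol above the minimum at the reactant end of the path, with C4-H8 at 1.12 Å (bond order 0.87), C8-H8 at 2.12 Å (0.01), C9-C4 at 2.23 Å (0.15).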